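Two stereoisomeric rings can come from one pair of molecules: how far apart do the two routes to them lie at the transition state?

Start with the molecules. One is `CC(=O)/[CH:6]=[N+:1](\C)[CH2-:9]`. Its N1 carries a formal plus charge and a methyl group, and it is double-bonded to C6, which carries an acetyl group. C9 is a methylene end with a formal minus charge, bonded to N1. Beside it stands the alkene `C/[CH:7]=[CH:8]/C`, drawn trans, with one methyl group on each of C7 and C8.

Path 1 is drawn as `CC(=O)/[CH:6]=[N+:1](\C)[CH2-:9].C/[CH:7]=[CH:8]/C>>CC(=O)[C@@H:6]1[N:1](C)[CH2:9][C@@H:8](C)[C@@H:7]1C`, and path 2 as `CC(=O)/[CH:6]=[N+:1](\C)[CH2-:9].C/[CH:7]=[CH:8]/C>>CC(=O)[C@@H:6]1[N:1](C)[CH2:9][C@H:8](C)[C@H:7]1C`. The connections are alike in the two drawings. The chain C6, N1, C9 takes up the alkene at both of its ends: C6-C7 forms, C9-C8 forms, and C6-N1 and C7-C8 each drop to a single bond. The alkene supplies two ring atoms and the nitrogen compound three, so the product is a five-membered ring with one nitrogen in it. The formal charges are gone from the drawing of that ring. The acetyl group stays on C6, each of C7 and C8 keeps its methyl group, N1 keeps its own, and C9 is now a ring methylene.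

The fork, then, lies in the stereochemistry and in the bonds made by neither path alone. Path 1 ends in `CC(=O)[C@H:6]1[C@@H:7](C)[C@H:8](C)[CH2:9][N:1]1C`, and path 2 ends in `CC(=O)[C@H:6]1[C@H:7](C)[C@@H:8](C)[CH2:9][N:1]1C`. C6 is drawn alike in the two labelled products, while C7 and C8 are each drawn with the opposite handedness.

A chemist planning this addition has three things to ask. How do the two new bonds stand at each transition state? Does the height of the barrier depend on which stereoisomer is being made? And do the two products differ in energy?

Take path 1. Its transition state is s-cis at the carbonyl group on C6. On the two forming bonds, C9-C8 at the transition state of path 1, 2.21 Å, is shorter than C6-C7, 2.49 Å. Path 2 is s-cis at that carbonyl group too. For the same two bonds, C6-C7 at the transition state of path 2, 2.51 Å, is longer than C9-C8, 2.21 Å. How far along the way are these structures? By bond order is meant the Wiberg bond order in the IAO basis, at B3LYP-D3(BJ)/def2-SVP. On the position of the saddle points, the transition state is early in both paths.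

Now for the climb from the shared pair of molecules. Unless something else is named, an energy here is an electronic energy at ωB97M-V/def2-TZVP on geometries from B3LYP-D3(BJ)/def2-SVP in the gas phase and a barrier is counted from the separated molecules. For the two routes, the barrier in electronic energy above the separated molecules at ωB97M-V/def2-TZVP//B3LYP-D3(BJ)/def2-SVP in the gas phase on path 1, 6.7 kcal/mol, and that on path 2, 6.7 kcal/mol, are about the same. Put as a gap, the barrier in electronic energy above the separated molecules at ωB97M-V/def2-TZVP//B3LYP-D3(BJ)/def2-SVP in the gas phase of path 2 and that of path 1 lie 0.0 kcal/mol apart, which counts as about the same. For a choice between the two stereoisomers, path 2 and path 1 lie too close to name a winner.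

What do the two saddle points look like when laid next to each other? Going through the forming bonds one at a time, the two paths are about the same in the C6-C7 distance, the C9-C8 distance, the share of its change in bond order that C6-C7 has made and the share of its change in bond order that C9-C8 has made, all at the transition state.

The products are the remaining question, and the ring compounds differ only in the handedness at C7 and C8. Setting them against each other, the reaction energy in electronic energy between the separate, relaxed molecules of the two sides at ωB97M-V/def2-TZVP//B3LYP-D3(BJ)/def2-SVP in the gas phase on path 1, -59.6 kcal/mol, is higher than that on path 2, -60.7 kcal/mol.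

Back at the transition states, the geometry step has its own pair of barriers: the barrier in electronic energy above the separated molecules at B3LYP-D3(BJ)/def2-SVP in the gas phase on path 1, 2.7 kcal/mol, and that on path 2, 2.7 kcal/mol, are about the same.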